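Which bonds change in the step `[CH:8]#[N+:6][NH-:7].CC(=O)N(C)[C:3](C)=[CH2:4]>>CC(=O)N(C)[C@@:3]1(C)[NH:7][N:6]=[CH:8][CH2:4]1`, and what barrier does it have?

The left-hand molecule, `[CH:8]#[N+:6][NH-:7]`, is a chain of three atoms: C8, N6 and N7. C8 carries one hydrogen and is triply bonded to N6. N6 carries the positive formal charge and has no substituent beyond its two neighbours in the chain. N7 carries the negative formal charge and one hydrogen. The right-hand molecule, `[CH2:4]=[C:3](C)N(C)C(C)=O`, has a carbon-carbon double bond between C3 and C4. C4 is a terminal methylene carbon with two hydrogens. C3 carries a methyl group and an amide nitrogen, and that nitrogen in turn carries a methyl group and an acetyl group. One carbon of the double bond therefore bears all the substituents, and the other bears none.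

As drawn, from left to right, this step is a 1,3-dipolar cycloaddition of a nitrile imine to an alkene.

The two ends of the chain join the two ends of the double bond. Two bonds form: C8-C4 links the hydrogen-bearing carbon of the chain to the methylene carbon, and N7-C3 links the negatively charged nitrogen to the carbon with the methyl group and the amide nitrogen. As drawn, C8-N6 drops to a double bond and C4-C3 drops to a single bond. In the product, `CC(=O)N(C)[C@:3]1(C)[CH2:4][CH:8]=[N:6][NH:7]1`, a new ring of five atoms contains C3, C4, C8, N6 and N7, and neither nitrogen carries a formal charge. C3 now bears the methyl group, the amide nitrogen, N7 and C4, while C8 and N7 each still bear their hydrogen.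

The geometries come from B3LYP-D3(BJ)/def2-SVP; the barriers, electronic energies in the gas phase, count from the separated molecules. +2.4 kcal/mol: by so much this step's barrier moves from B3LYP-D3(BJ)/def2-SVP, 6.0 kcal/mol, to B3LYP-D3(BJ)/def2-TZVP, 8.4 kcal/mol. That move has a median of +2.6 kcal/mol in its class (173 steps computed alike) and runs from +2.1 kcal/mol to +3.9 kcal/mol in eight of ten: this step lies inside that span. What to allow for on a next step of this class computed alike: 1.3 kcal/mol around the barrier at B3LYP-D3(BJ)/def2-SVP with the class's median added, as in eight of ten or more of these steps. For this step too the sum came within the allowance: 8.6 kcal/mol, 0.2 kcal/mol from its barrier at B3LYP-D3(BJ)/def2-TZVP; without the median added the miss is 2.4 kcal/mol; this step is one of the 173 steps counted.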